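`c1cc(/[N:6]=[CH:3]/[CH:9]=[N+:4]=[N-:2])co1`

A furan ring, bonded through one of its carbons, sits on N6 in the reaction `c1cc(/[N:6]=[CH:3]/[CH:9]=[N+:4]=[N-:2])co1>>c1cc(-[n:6]2[n:2][n:4][cH:9][cH:3]2)co1`.

The step drawn here, read from left to right, is a ring closure of an alpha-diazoimine to a 1,2,3-triazole.

What is the molecule on the left? It is an open chain attached to the furan ring. N6 carries that ring and is double-bonded to C3. C3 bears one hydrogen and is bonded to C9, which also bears one hydrogen. C9 is double-bonded to N4, and N4 is double-bonded to N2, the end atom of the chain. The formal charges are plus on N4 and minus on N2.

What is the molecule on the right? It carries no formal charge, and its new triazole ring has five atoms. The members of that ring, in order, are N6, N2, N4, C9 and C3.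

Which bonds are new, and which are gone? N6-N2 is the one new bond, and it closes the ring. No pair of atoms bonded on the left comes apart. N6 then has three neighbours: the furan carbon, C3 and N2. In the ring drawn with alternating bonds, N6-C3 and C9-N4 each drop to a single bond and C3-C9 rises to a double bond.

Both levels are run on one set of geometries, from B3LYP-D3(BJ)/def2-SVP; by reaction energy is meant the difference between the minima at the two ends of the path; the energies are electronic, in the gas phase. At B3LYP/def2-SVP this step's reaction energy is -15.6 kcal/mol; at B3LYP-D3(BJ)/def2-SVP it is -16.7 kcal/mol: a shift of -1.1 kcal/mol. Over 38 counted steps of this class, the median shift is -0.9 kcal/mol and eight of ten fall between -1.2 kcal/mol and -0.9 kcal/mol; this step is among those counted and lies inside that span. For a further step of this class, its reaction energy at B3LYP/def2-SVP less 0.9 kcal/mol stands for the one at B3LYP-D3(BJ)/def2-SVP; 0.3 kcal/mol is the margin, that span's farthest reach from its median; it is the shift's spread that the margin measures: how near either level comes to the true value is another matter. Worked on this step, -15.6 kcal/mol less 0.9 kcal/mol makes -16.5 kcal/mol, where B3LYP-D3(BJ)/def2-SVP gives -16.7 kcal/mol; the difference, 0.2 kcal/mol, is inside the margin.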